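`C[CH-:3][NH+:2]=[CH2:7].C=[C-:8][CH:5]=[NH2+]`

Five reacting atoms make up the ring at the saddle point: C3, N2, C7, C5 and C8. What exactly has to happen in that ring? The structures tell that much. In `[CH2:7]=[NH+:2][CH-:3]C`, N2 stands between C3 and C7. In `C=[C-:8][CH:5]=[NH2+]`, C5 stands next to C8, and C8 carries a methylene end. Two bonds form, C3-C8 and C5-C7, and C7-N2 drops to a single bond, as does the double bond drawn from C5 to its nitrogen outside the ring. The product `C=[C:8]1[CH:5](N)[CH2:7][NH:2][CH:3]1C` keeps the methylene end on C8, with the amino group on C5 and the methyl group on C3.

A sceptic next asks where the geometries come from. The saddle point and the minima on both sides were optimised at B3LYP-D3(BJ)/def2-SVP, and every other level here is a single point on those geometries. A barrier belongs to its level, then: what does it come to at each one, and how far apart do the numbers stand? Each number needs its terms named: the level is B3LYP-D3(BJ)/def2-SVP in the gas phase and the energies are given in electronic energy, unless something else is named; a barrier is counted from the separated molecules.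

Two other levels remain to be questioned. What does a move to B3LYP/def2-SVP do to the barrier? Going from B3LYP-D3(BJ)/def2-SVP to B3LYP/def2-SVP//B3LYP-D3(BJ)/def2-SVP, in electronic energy in the gas phase, raises the barrier, counted from the separated molecules, by 7.3 kcal/mol. And what does ωB97M-V/def2-TZVP, whose name carries another functional and another basis set, do to it? Going from B3LYP-D3(BJ)/def2-SVP to ωB97M-V/def2-TZVP//B3LYP-D3(BJ)/def2-SVP, in electronic energy in the gas phase, raises the barrier, counted from the separated molecules, by 2.6 kcal/mol.

A shift alone leaves the barrier itself open. Which barrier belongs to each level? With the saddle point and the minima on both sides kept as optimised at B3LYP-D3(BJ)/def2-SVP, the barrier in electronic energy above the separated molecules in the gas phase comes to 3.5 kcal/mol at B3LYP-D3(BJ)/def2-SVP, 10.9 kcal/mol at B3LYP/def2-SVP and 6.2 kcal/mol at ωB97M-V/def2-TZVP.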